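`C/[N+:3]([CH2-:1])=[CH:6]/C#N.N#CC[CH:7]=[CH2:9]`

C6-C7 and C1-C9 are the two bonds to be made in `C/[N+:3]([CH2-:1])=[CH:6]/C#N.N#CC[CH:7]=[CH2:9]>>C[N:3]1[CH2:1][CH2:9][C@@H:7](CC#N)[C@@H:6]1C#N`. The step drawn here, read from left to right, is a 1,3-dipolar cycloaddition of an azomethine ylide to an alkene. The ylide is `[CH2-:1]/[N+:3](C)=[CH:6]\C#N`: N3 carries a formal positive charge, a methyl group, a double bond to C6 and a single bond to C1, and C1 is a methylene carbon with a formal negative charge. C6 bears one hydrogen and a cyano group. The alkene is `[CH2:9]=[CH:7]CC#N`: its double bond joins C7 and C9, where C9 is a terminal methylene carbon and C7 bears one hydrogen and a cyanomethyl group. The product side holds one molecule, `C[N:3]1[CH2:1][CH2:9][C@@H:7](CC#N)[C@@H:6]1C#N`, with a five-membered ring of N3, C1, C9, C7 and C6. C6-C7 is a new bond between the cyano-bearing carbon of the ylide and the cyanomethyl-bearing carbon of the alkene. C1-C9 is a new bond between the two methylene ends. The drawing has no bond that breaks outright. C7-C9 drops to a single bond. The double bond at N3 is gone as well: N3 has three single bonds, to its methyl group, C1 and C6, and neither N3 nor C1 carries a formal charge. C6 and C7 are drawn as stereocentres, each with one hydrogen. The two levels differ in how the energy is computed, not in the structures: the geometries are those of B3LYP-D3(BJ)/def2-SVP; the comparison is of electronic energies in the gas phase; by reaction energy is meant the difference between the separate, relaxed molecules of the two sides. This step's reaction energy reads -51.0 kcal/mol at B3LYP/def2-SVP and -58.7 kcal/mol at B3LYP-D3(BJ)/def2-SVP; that is a shift of -7.7 kcal/mol. For this class (449 counted steps), the shift has its median at -8.0 kcal/mol; -9.3 kcal/mol to -6.5 kcal/mol holds eight of ten; this step is among those counted and lies inside that span. As to a further step of the class, take 8.0 kcal/mol off its reaction energy at B3LYP/def2-SVP to estimate the one at B3LYP-D3(BJ)/def2-SVP, allowing 1.5 kcal/mol, that span's farthest reach from its median; that margin is on the change of level alone. Applied to this step, the rule turns -51.0 kcal/mol into -59.0 kcal/mol (less 8.0 kcal/mol); the calculation at B3LYP-D3(BJ)/def2-SVP has -58.7 kcal/mol, 0.3 kcal/mol away, inside the margin.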